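In `C=CC[N+:2](=[CH2:6])[O-:8]` the allyl group sits on N2, which also bears O8 and is doubly bonded to C6, and C6 carries only two hydrogens. N2 has a formal positive charge and O8 a formal negative one, so the molecule is a nitrone with a carbon end and an oxygen end. In `CS[C:9]#[CH:5]` the two alkyne carbons are unlike: C9 bears the methylthio group and C5 bears a hydrogen. Each end of the nitrone can reach either alkyne carbon.

That opens a fork. Both paths form two new bonds and close a five-membered ring that holds N2, O8, C6 and both alkyne carbons. In both, C6-N2 drops to a single bond and C9-C5 drops to a double bond. What separates them is the pairing of the atoms. On the substituted carbon at carbon path, `C=CC[N+:2](=[CH2:6])[O-:8].CS[C:9]#[CH:5]>>C=CC[N:2]1[CH2:6][C:9](SC)=[CH:5][O:8]1`, C6-C9 and O8-C5 form, and the product is `C=CC[N:2]1[CH2:6][C:9](SC)=[CH:5][O:8]1`, with the methylthio group on the ring carbon joined to C6. On the substituted carbon at oxygen path, `C=CC[N+:2](=[CH2:6])[O-:8].CS[C:9]#[CH:5]>>C=CC[N:2]1[CH2:6][CH:5]=[C:9](SC)[O:8]1`, C6-C5 and O8-C9 form, and the product is `C=CC[N:2]1[CH2:6][CH:5]=[C:9](SC)[O:8]1`, with the methylthio group on the ring carbon joined to O8.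

The forecaster reasoned that a lone pair on sulfur would donate electron density into the triple bond. It reasoned that this donation would raise the filled orbital of the alkyne and would put its larger lobe on C5. The forecaster argued that the main interaction would be between this filled orbital and the empty orbital of the nitrone. The larger lobe of that empty orbital was expected on C6. Overlap should then be best with C6 bonding to C5 and O8 bonding to C9. The forecaster judged that the other pairing would be less favourable, mistakenly taking it to join the small lobes, when it would join each large lobe to a small one. The forecaster thought that the methylthio group would meet less contact beside the slimmer oxygen end, and that this weak effect would point the same way. The forecaster expected that the substituted carbon at oxygen path would have the lower barrier.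

Barriers are counted from the separated molecules; unless something else is named they are given in electronic energy, in the gas phase, at ωB97M-V/def2-TZVP//B3LYP-D3(BJ)/def2-SVP. On the two barriers, the blind forecast that the substituted carbon at oxygen path would have the lower barrier does not hold: the barrier in electronic energy above the separated molecules at ωB97M-V/def2-TZVP//B3LYP-D3(BJ)/def2-SVP in the gas phase on the substituted carbon at carbon path, 10.5 kcal/mol, and that on the substituted carbon at oxygen path, 11.5 kcal/mol, are about the same.

The transition states come next. For the charges that appear below, the bond orders are of Wiberg's kind, in the IAO basis and the charges are IAO charges, at B3LYP-D3(BJ)/def2-SVP. On the substituted carbon at carbon path the reacting atoms form a ring of five atoms, and the optimised structure has C6-C9 at 2.25 Å and O8-C5 at 2.06 Å at the transition state of the substituted carbon at carbon path. O8-C5 and C6-C9 are about equally far along at the transition state of the substituted carbon at carbon path. The reacting atoms of the substituted carbon at oxygen path form a ring of five atoms as well, and the calculation finds C6-C5 at 2.12 Å and O8-C9 at 2.33 Å at the transition state of the substituted carbon at oxygen path. As for the position of these structures along the reaction, the transition state is early in both paths.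

Set side by side, the barrier in electronic energy above the separated molecules at ωB97M-V/def2-TZVP//B3LYP-D3(BJ)/def2-SVP in the gas phase of the substituted carbon at oxygen path and that of the substituted carbon at carbon path lie 1.0 kcal/mol apart, which counts as about the same. The substituted carbon at carbon path and the substituted carbon at oxygen path lie too close to name a winner.

What do the two saddle points show at the atoms of the nitrone? At its carbon end, the charge on C6 at the transition state of the substituted carbon at carbon path, -0.19 e, and that at the transition state of the substituted carbon at oxygen path, -0.18 e, are about the same. At its oxygen end, the charge on O8 at the transition state of the substituted carbon at carbon path, -0.42 e, is more positive than that at the transition state of the substituted carbon at oxygen path, -0.46 e. On the alkyne side, the computed structure carries a charge of -0.26 e on C9 at the transition state of the substituted carbon at carbon path and a charge of -0.19 e on C5. The other saddle point has a charge of -0.27 e on C5 at the transition state of the substituted carbon at oxygen path and a charge of -0.18 e on C9.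

Past the transition states lie the two ring products. The reaction energy in electronic energy between the separate, relaxed molecules of the two sides at ωB97M-V/def2-TZVP//B3LYP-D3(BJ)/def2-SVP in the gas phase on the substituted carbon at carbon path, -50.9 kcal/mol, is higher than that on the substituted carbon at oxygen path, -52.7 kcal/mol. A final comparison concerns the method behind the optimised structures: the barrier in electronic energy above the separated molecules at B3LYP-D3(BJ)/def2-SVP in the gas phase on the substituted carbon at carbon path, 5.6 kcal/mol, and that on the substituted carbon at oxygen path, 5.1 kcal/mol, are about the same.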